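`CC[C:7](C)=[C:6]=O.CCC[CH:8]=[O:5]`

Look at the two molecules as drawn, and start with the groups around the reacting atoms. C7 carries a methyl and an ethyl group, and a double bond joins it to C6, which in turn carries a doubly bonded oxygen. That is the ketene `CC[C:7](C)=[C:6]=O`. Its partner is the aldehyde `CCC[CH:8]=[O:5]`, in which C8 bears a propyl group and a hydrogen and is doubly bonded to O5.

What has to happen? Two bonds form, C7-C8 and C6-O5. C7-C6 drops to a single bond, and C8-O5 drops to a single bond. Which atoms end up linked? O5 goes to C6 and C7 goes to C8, so the chain closes through C6, C7, C8 and O5. The product `CCC[C@H:8]1[O:5][C:6](=O)[C@@:7]1(C)CC` is drawn with a four-membered ring. C7 keeps its methyl and ethyl groups, and C8 keeps its propyl group.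

Now, what could you say from the drawing alone? Here is what a forecaster expected, with no number in hand. The forecaster pictured C7 attacking C8 in the manner of an aldol addition. It reasoned that O5 would then close onto C6, so C7-C8 should change before C6-O5. Would anything stop on the way? The forecaster thought that the whole event would pass through a single saddle point with no intermediate. Where should that saddle lie? The forecaster argued that both ring bonds would have to be engaged to define it, and it concluded that the transition state would be central. And how high should it be? The forecaster assumed that no Lewis acid would assist the aldehyde, and it inferred a barrier from that.

Now you can follow the calculation along the path, and you need its terms. Note that what follows is electronic energy at B3LYP-D3(BJ)/def2-SVP in the gas phase wherever nothing else is named, with each barrier counted from the complex of the two partners. Note as well that the bond orders are of Wiberg's kind, in the IAO basis.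

Begin with the two pairs of atoms that have to bond, and see that at 2% of the stretch of the path in which the bonds change the electronic energy at B3LYP-D3(BJ)/def2-SVP in the gas phase is 16.8 kcal/mol above the complex of the two partners, with C7-C8 at 2.64 Å (bond order 0.05), C6-O5 at 2.25 Å (0.07).

Where is the top of the climb? The transition state comes at 25% of the stretch of the path in which the bonds change. How high is it? The calculation gives a barrier in electronic energy above the complex of the two partners at B3LYP-D3(BJ)/def2-SVP in the gas phase that comes to 27.8 kcal/mol. Right beside it stands a barrier in electronic energy above the complex of the two partners at ωB97M-V/def2-TZVP//B3LYP-D3(BJ)/def2-SVP in the gas phase that comes to 29.5 kcal/mol. On the height, the blind forecast of 30.0 kcal/mol for the barrier in electronic energy above the complex of the two partners at B3LYP-D3(BJ)/def2-SVP in the gas phase was 2.2 kcal/mol too high. The blind forecast that the transition state would be central does not hold: judged by how far the bond changes have come, the transition state is early.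

Now go beyond the transition state and return to the same two pairs of atoms, where at 49% of the stretch of the path in which the bonds change the electronic energy at B3LYP-D3(BJ)/def2-SVP in the gas phase is 18.6 kcal/mol above the complex of the two partners, with C7-C8 at 2.11 Å (bond order 0.62), C6-O5 at 1.44 Å (0.85).

Do the two new bonds change together, or one after the other? Take each bond in its own right: C7-C8 is half changed at 38% of the stretch of the path in which the bonds change, and C6-O5 is half changed at 30% of that stretch. The blind forecast that C7-C8 would change before C6-O5 along the path is one that the numbers lean against: they put C6-O5 ahead, though not by enough on every measure for a firm call.

And what is the shape of the whole path? The forecast that the path would run in one stage holds: the path runs in one stage.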